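`C/[N:6]=[N+:4](\C)[N-:2]C(=O)C(F)(F)F.N#CC[C:5]#[CH:3]`

Five atoms make up the ring in which the bonds change here: N6, N4 and N2 from one partner, C5 and C3 from the other. The reaction as drawn is `C/[N:6]=[N+:4](\C)[N-:2]C(=O)C(F)(F)F.N#CC[C:5]#[CH:3]>>C[N:6]1[N:4](C)[N:2](C(=O)C(F)(F)F)[C:5](CC#N)=[CH:3]1`. The step drawn here, read from left to right, is a 1,3-dipolar cycloaddition of an azimine to an alkyne.

In the azimine `C/[N:6]=[N+:4](\C)[N-:2]C(=O)C(F)(F)F`, N6 carries a methyl group and is drawn with a double bond to N4. N4 carries a methyl group of its own and the formal positive charge. N2 holds the formal negative charge and bears the trifluoroacetyl group, whose carbonyl carbon is bonded directly to it. In the alkyne `[CH:3]#[C:5]CC#N`, C3 is the terminal carbon with its hydrogen, and C5 bears the methylene group that leads on to the cyano group.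

Two new bonds close the ring: N6-C3 forms at one end of the chain of nitrogens, and N2-C5 forms at the other. N6-N4 drops to a single bond. C3-C5 is triple on the left of the drawing and double on the right. In the product `C[N:6]1[CH:3]=[C:5](CC#N)[N:2](C(=O)C(F)(F)F)[N:4]1C` the ring runs from N6 through N4, N2 and C5 to C3 and back to N6, the formal charges are gone, and the trifluoroacetyl group, the cyanomethyl group and both methyl groups stand outside the ring.

What follows is electronic energy at B3LYP-D3(BJ)/def2-SVP in the gas phase wherever nothing else is named, with each barrier counted from the complex of the two partners, and the bond orders are of Wiberg's kind, in the IAO basis and the charges are IAO charges. Where does the transition state lie? The transition state comes at 41% of the stretch of the path in which the bonds change. Judged by how far the bond changes have come, the transition state is early. How high does the transition state stand above the complex? The saddle point carries a barrier of 15.7 kcal/mol in electronic energy above the complex of the two partners at B3LYP-D3(BJ)/def2-SVP in the gas phase. Beside it the calculation places a barrier of 19.0 kcal/mol in electronic energy above the complex of the two partners at ωB97M-V/def2-TZVP//B3LYP-D3(BJ)/def2-SVP in the gas phase. Along the path the bonds change in one stage.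

What lengths and bond orders do N6-C3 and N2-C5 have just beyond the saddle point? At 49% of the stretch of the path in which the bonds change the electronic energy at B3LYP-D3(BJ)/def2-SVP in the gas phase is 14.7 kcal/mol above the complex of the two partners, with N6-C3 at 1.97 Å (bond order 0.51), N2-C5 at 2.10 Å (0.38). And at a point close to the end of the stretch in which the bonds change, what are N6-C3 and N2-C5? At 97% of that stretch the energy is -31.5 kcal/mol, with N6-C3 at 1.44 Å (bond order 1.09), N2-C5 at 1.55 Å (0.90).

At 97% of that stretch the path is not yet at its end: the energy there lies 17.4 kcal/mol above the minimum at the product end of the path. For the step as drawn, the calculation finds a reaction energy of -48.9 kcal/mol in electronic energy between the minima at the two ends of the path at B3LYP-D3(BJ)/def2-SVP in the gas phase.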